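In the reaction `CC[C:9]#[N+:4][O-:6].O=C1C=CC(=O)[CH:1]=[C:5]1Cl>>CC[C:9]1=[N:4][O:6][C@@H:1]2C(=O)C=CC(=O)[C@:5]12Cl`, two bonds have to be made, C9-C5 and O6-C1. No bond is drawn as breaking outright. C9-N4 drops from a triple to a double bond, and C5-C1 drops to a single bond. N4-O6 is drawn single on both sides of the arrow.

The left-hand partner is a nitrile oxide: an ethyl group stands on C9, C9 is triply bonded to N4, and N4 carries O6. As drawn, N4 bears a formal positive charge and O6 a formal negative charge. The two ends of this unit that take up new bonds are the carbon C9 and the oxygen O6.

The right-hand partner is a chlorinated quinone, a six-membered ring of carbon with two carbonyl groups and two carbon-carbon double bonds. One of these double bonds is C5-C1: C5 bears the chlorine, C1 bears a hydrogen, and each is joined to a carbonyl carbon. The other double bond, between the two remaining ring carbons, takes no part in the reaction as drawn, and both carbonyl groups appear unchanged in the product.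

The drawing also gives the orientation: the carbon end of the nitrile oxide goes to the chlorine-bearing C5, and the oxygen end goes to C1. C5 then holds four single bonds, to chlorine, C9, C1 and a carbonyl carbon. C1 holds its hydrogen, O6, C5 and the other carbonyl carbon.

At the saddle point the reacting atoms C9, N4, O6, C1 and C5 form a ring of five atoms. In the product a new ring closes through C9, N4, O6, C1 and C5 and shares C5-C1 with the six-membered ring. The product carries no formal charge.

Energies are electronic, at B3LYP-D3(BJ)/def2-SVP; the barrier is counted from the complex of the two partners; each number in a solvent rests on single points at the gas-phase geometries and is set against the gas phase; 0.5 kcal/mol or less counts as about the same. The calculation finds for this step a barrier of 17.0 kcal/mol in the gas phase. For acetonitrile, the conductor-like model raises the barrier by 0.2 kcal/mol; SMD raises it by 0.4 kcal/mol: both count as about the same as in the gas phase. For toluene, the conductor-like model raises the barrier by 0.1 kcal/mol; SMD raises it by 0.6 kcal/mol: the first counts as about the same as in the gas phase. Between the two solvents in the conductor-like model the barrier differs by 0.1 kcal/mol, which counts as about the same. Charges are IAO charges. The labelled atoms are C9, N4 and O6 of the nitrile oxide and C1 and C5 of the quinone ring, and at them the bonds C9-C5 and O6-C1 form, C9-N4 drops to a double bond and C5-C1 drops to a single bond. The labelled atoms bear 0.13 e less charge, whatever its sign, at the transition state than at the reactant end of the path. Of every 100 steps computed alike whose labelled atoms bear over 0.10 e less charge, signs aside, at the transition state, acetonitrile in the conductor-like model lowers the barrier in 30, leaves it about the same in 35 and raises it in 35: this step is one of the 35 with about the same barrier; in SMD acetonitrile leaves this step's barrier about the same.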